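In `C[c:9]1[n:5][n:10][cH:1][n:4][n:8]1.COB(OC)[CH:3]=[CH2:2]>>COB(OC)[C@@H:3]1[C@@H:1]2[N:10]=[N:5][C@@:9](C)([N:8]=[N:4]2)[CH2:2]1` the bonds that have to be made are C9-C2 and C1-C3, and no bond has to be broken outright. The six-membered ring of `C[c:9]1[n:5][n:10][cH:1][n:4][n:8]1` carries a methyl group on C9 and a hydrogen on C1; these two carbons stand opposite each other across the ring, with N5 and N10 on one side and N8 and N4 on the other. In `[CH2:2]=[CH:3]B(OC)OC`, C3 bears the boron atom with its two methoxy groups, and C2 is the methylene end. In the same step C2-C3 drops to a single bond, C9-N8, C9-N5, N4-C1 and N10-C1 each drop to a single bond, and N8-N4 and N5-N10 each rise to a double bond. In the product `COB(OC)[C@H:3]1[CH2:2][C@:9]2(C)[N:8]=[N:4][C@H:1]1[N:10]=[N:5]2`, C1 and C9 are linked by three bridges of two atoms each: N10 and N5, N4 and N8, C3 and C2. The step drawn here, read from left to right, is a Diels-Alder reaction of an azine with an alkene.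

The saddle point of this step and the minima on both sides were optimised at B3LYP-D3(BJ)/def2-SVP, and every other level below is a single point on those geometries. What barrier does the geometry's own level give, what do the other levels give on these structures, and how far does each stand from the geometry's own value? Unless something else is named, an energy here is an electronic energy at B3LYP-D3(BJ)/def2-SVP in the gas phase, and a barrier is counted from the separated molecules. The geometry's own level gives a 5.9 kcal/mol barrier at B3LYP-D3(BJ)/def2-SVP in the gas phase, in electronic energy, above the separated molecules. The first single point comes to a 10.0 kcal/mol barrier at B3LYP-D3(BJ)/def2-TZVP//B3LYP-D3(BJ)/def2-SVP in the gas phase, in electronic energy, above the separated molecules. The second returns a 7.5 kcal/mol barrier at M06-2X/6-311+G(d,p)//B3LYP-D3(BJ)/def2-SVP in the gas phase, in electronic energy, above the separated molecules. The third yields a 10.4 kcal/mol barrier at ωB97X-D/6-311+G(d,p)//B3LYP-D3(BJ)/def2-SVP in the gas phase, in electronic energy, above the separated molecules. The fourth comes to a 12.7 kcal/mol barrier at ωB97X-D/def2-TZVP//B3LYP-D3(BJ)/def2-SVP in the gas phase, in electronic energy, above the separated molecules.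

Now the reaction energies, for the same five levels in the same order. The step as drawn comes out with a -22.8 kcal/mol reaction energy at B3LYP-D3(BJ)/def2-SVP in the gas phase, in electronic energy, between the separate, relaxed molecules of the two sides. The first single point returns a -17.3 kcal/mol reaction energy at B3LYP-D3(BJ)/def2-TZVP//B3LYP-D3(BJ)/def2-SVP in the gas phase, in electronic energy, between the separate, relaxed molecules of the two sides. The second yields a -26.2 kcal/mol reaction energy at M06-2X/6-311+G(d,p)//B3LYP-D3(BJ)/def2-SVP in the gas phase, in electronic energy, between the separate, relaxed molecules of the two sides. The third comes to a -26.0 kcal/mol reaction energy at ωB97X-D/6-311+G(d,p)//B3LYP-D3(BJ)/def2-SVP in the gas phase, in electronic energy, between the separate, relaxed molecules of the two sides. The fourth returns a -23.3 kcal/mol reaction energy at ωB97X-D/def2-TZVP//B3LYP-D3(BJ)/def2-SVP in the gas phase, in electronic energy, between the separate, relaxed molecules of the two sides.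

How far does each single point stand from the geometry's own barrier? Set against B3LYP-D3(BJ)/def2-SVP, B3LYP-D3(BJ)/def2-TZVP//B3LYP-D3(BJ)/def2-SVP raises the barrier, counted from the separated molecules, by 4.1 kcal/mol, both in electronic energy in the gas phase. Next, set against B3LYP-D3(BJ)/def2-SVP, M06-2X/6-311+G(d,p)//B3LYP-D3(BJ)/def2-SVP raises the barrier, counted from the separated molecules, by 1.6 kcal/mol, both in electronic energy in the gas phase. Then, set against B3LYP-D3(BJ)/def2-SVP, ωB97X-D/6-311+G(d,p)//B3LYP-D3(BJ)/def2-SVP raises the barrier, counted from the separated molecules, by 4.5 kcal/mol, both in electronic energy in the gas phase. And for the fourth single point, set against B3LYP-D3(BJ)/def2-SVP, ωB97X-D/def2-TZVP//B3LYP-D3(BJ)/def2-SVP raises the barrier, counted from the separated molecules, by 6.8 kcal/mol, both in electronic energy in the gas phase.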